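`COC(=O)[C:9]1=[CH:2][CH:5]=[CH:7][CH2:4][S:10](=O)(=O)[CH2:3]1>>COC(=O)[C:9](/[CH:2]=[CH:5]\[CH:7]=[CH2:4])=[CH2:3].O=[S:10]=O`

`CO[C:9]1=[CH:2][CH:5]=[CH:7][CH2:4][S:10](=O)(=O)[CH2:3]1>>CO[C:9](/[CH:2]=[CH:5]\[CH:7]=[CH2:4])=[CH2:3].O=[S:10]=O`

Taken from left to right as drawn, the one reaction is a cheletropic loss of sulfur dioxide from a 2,7-dihydrothiepine 1,1-dioxide to a hexa-1,3,5-triene whose middle double bond is cis along the chain and so is the other.

One change separates the two structures: C9 carries a methoxycarbonyl group in the methoxycarbonyl member and a methoxy group in the methoxy member. Now the two sides, for both members at once. Left-hand side: one molecule, a seven-membered ring of six carbons and one sulfur, with two oxygens on the sulfur. Right-hand side: two molecules, an open chain of six carbons running C3, C9, C2, C5, C7, C4, and sulfur dioxide. Two bonds break: C4-S10 and C3-S10. Along the carbon skeleton, C2-C9 drops to a single bond and C7-C5 drops to a single bond. C9-C3 rises to a double bond, C5-C2 rises to a double bond, and C4-C7 rises to a double bond. Where the group sits: on C9 on both sides, an atom whose bonds change, as it is an end of both C2-C9 and C9-C3. On the left, C9 is next to C3, which is bonded to S10. On the right, the group stands next to the C3 end of the chain and four bonds from the C4 end.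

For both members the reaction energy is taken between the separate, relaxed molecules of the two sides, right-hand side less left-hand side; the four numbers rest on the structures optimised at B3LYP-D3(BJ)/def2-SVP, on which the harmonic frequencies are computed at the same level; the four reaction energies are computed at B3LYP-D3(BJ)/def2-SVP for the gas phase; a difference of 1.0 kcal/mol or less is too close to call; above that, the lower reaction energy is the more negative or less positive one; in the free energies the temperature is 298.15 K and each molecule is an ideal gas at 1 atm; two product molecules have more free motion than the one reactant had, and only the free energy counts that gain of entropy. In electronic energy the reaction energy of the methoxycarbonyl member is 18.1 kcal/mol and that of the methoxy member 12.8 kcal/mol; the methoxy member's reaction energy is the lower of the two, by 5.3 kcal/mol. For the reaction energy in free energy the calculation returns -0.2 kcal/mol for the methoxycarbonyl member and -5.0 kcal/mol for the methoxy member; the two differ by 4.8 kcal/mol, with the methoxy member the lower. Run the methoxy member's reaction forwards and the methoxycarbonyl member's backwards, on paper: the energy of that exchange is the methoxy member's reaction energy less the methoxycarbonyl member's. The shifts from electronic energy to free energy are -18.3 kcal/mol (the methoxycarbonyl member) and -17.8 kcal/mol (the methoxy member); with its sign, the difference is -5.3 kcal/mol before and -4.8 kcal/mol after the change, 0.5 kcal/mol apart. From 92 reactions of this class 128 pairs were formed and counted: a reaction energy shifts by 17.9 kcal/mol in the median, a difference by 0.3 kcal/mol (sizes only); eight in ten differences change by 0.7 kcal/mol at most; a lower member can be named in electronic energy in 82 pairs: in free energy the same member is lower in 75, the other in none, and the call is too close in 7; that count includes this pair. For one more pair from the class, estimate the difference in free energy by the one in electronic energy; eight times out of ten the two lie within 0.7 kcal/mol; the ranking is kept in 75 of 82 ranked pairs; single reaction energies are shifted at least twice as much, 17.9 kcal/mol against 0.3 kcal/mol in the median; the 0.7 kcal/mol reflects how the differences scatter, not how accurate the harmonic treatment is. The rule, applied to this pair, misses by 0.5 kcal/mol, within the 0.7 kcal/mol allowed; in electronic energy as in free energy, the lower reaction energy belongs to the methoxy member.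

How often such an estimate holds was counted on some computed cases of the class; for further cases it may hold less often.

With the geometries unchanged, a better level, ωB97M-V/def2-TZVP, gives electronic reaction energies of +24.7 kcal/mol for the methoxycarbonyl member and +21.4 kcal/mol for the methoxy member. In free energy that makes +6.4 kcal/mol for the methoxycarbonyl member and +3.6 kcal/mol for the methoxy member, which is uphill, not downhill.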